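The trifluoromethoxy member: `FC(F)(F)Oc1cc[c:3]([N:5]=[N+:9]=[N-:7])[n:8]n1>>FC(F)(F)Oc1cc[c:3]2[n:5][n:9][n:7][n:8]2n1`. The hydrogen member: `c1cn[n:8][c:3]([N:5]=[N+:9]=[N-:7])c1>>c1cn[n:8]2[n:7][n:9][n:5][c:3]2c1`. The pair shown is made of two reactions of a single class: from left to right as drawn, an azide-tetrazole ring closure each time.

Both members share the same ring frame and the same reacting chain. On the left-hand side stands a single six-membered ring with two neighbouring ring nitrogens, and an azide chain of three nitrogens, N5, N9 and N7, is bonded through N5 to ring carbon C3. N8 is the ring nitrogen bonded to C3. On the right-hand side stands a fused pair of rings: the six-membered ring shares its C3-N8 edge with a new five-membered ring of C3, N5, N9, N7 and N8, the tetrazole. The right-hand side has one bond that the left-hand side has not, N8-N7, which closes the ring by joining the end of the chain to the ring nitrogen. As drawn, no bond is gone. The one group that changes sits on the ring carbon opposite C3: the trifluoromethoxy member has the trifluoromethoxy group there, bonded through its oxygen, and the hydrogen member has a hydrogen. That carbon is bonded to the second ring nitrogen, which is bonded to N8. On each side the group stands on none of the labelled atoms and next to none of them: it sits further off, in the same place on left and right.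

What is compared throughout is the electronic reaction energy at B3LYP-D3(BJ)/def2-SVP; right-hand side less left-hand side, taken between the reactant and the product, each at its lowest located minimum: that is either member's reaction energy; in the solvent model no structure is relaxed again: reactants and products stand as optimised in the gas phase; two reaction energies within 1.0 kcal/mol of each other are too close to call; otherwise the more negative one is named as the lower. The reaction energies in the gas phase are -3.7 kcal/mol (the trifluoromethoxy member) and -5.4 kcal/mol (the hydrogen member): a difference of 1.7 kcal/mol, and the hydrogen member lies lower. The trifluoromethoxy member has a reaction energy of -5.8 kcal/mol in a conductor-like polarizable continuum model of toluene, the hydrogen member one of -7.7 kcal/mol; the difference comes to 1.9 kcal/mol, and the lower value belongs to the hydrogen member. On paper, the hydrogen member's reaction forwards and the trifluoromethoxy member's backwards add up to an exchange, whose energy is the hydrogen member's reaction energy less the trifluoromethoxy member's. The trifluoromethoxy member's reaction energy shifts by -2.1 kcal/mol between the gas phase and the conductor-like model of toluene; the hydrogen member's shifts by -2.3 kcal/mol; the difference reads -1.7 kcal/mol in the gas phase and -1.9 kcal/mol in the conductor-like model of toluene and so changes by 0.2 kcal/mol. For 217 pairs from 176 reactions of the class, 0.2 kcal/mol is the median size of a difference's change, 3.1 kcal/mol that of a reaction energy's shift; in eight pairs out of ten the change is 0.4 kcal/mol or less; a lower member is named in the gas phase in 57 pairs; in the conductor-like model of toluene that member stays lower in 47, gives way in none, and the call is too close in 10; this pair was itself counted. In the case of one more pair from this class, the difference in the gas phase is kept as the estimate in the conductor-like model of toluene, with 0.4 kcal/mol either way covering eight cases out of ten; of the 57 ranked pairs the ranking survives in 47; single reaction energies are shifted at least twice as much, 3.1 kcal/mol against 0.2 kcal/mol in the median; the accuracy of the continuum model is not what these counts test. This pair's own difference changes by 0.2 kcal/mol between the two settings, within the rule's 0.4 kcal/mol; the ranking is the same both times: the hydrogen member lies lower in the gas phase and in the conductor-like model of toluene.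

How often such an estimate holds was counted on some computed cases of the class; for further cases it may hold less often.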